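Which groups sit on or next to the reacting atoms in `Br[c:7]1[cH:2][cH:9]o[cH:4]1.c1coc([C:6](c2ccco2)=[S:8])c1>>Br[C:7]1=[CH:2][C@H:9]2O[C@@H:4]1[C:6](c1ccco1)(c1ccco1)[S:8]2`?

The step drawn here, read from left to right, is a hetero-Diels-Alder reaction of a diene with a thiocarbonyl compound.

What are the two molecules on the left? One is a furan ring with a bromine on C7. The other is the thiocarbonyl compound: C6 has a double bond to S8 and carries two furan rings, each attached through a ring carbon beside its own oxygen.

What sits at the four atoms that take up new bonds? C4 and C9 are the two furan carbons beside the ring oxygen, and each bears one hydrogen. The bromine-bearing C7 stands directly next to C4, and C9 has no bromine beside it. S8 is a terminal sulfur with no substituent of its own, and C6 bears its two furan rings.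

Which bonds are new on the right? C4-C6 forms, at the furan carbon beside the bromine, and C9-S8 forms at the other carbon beside the ring oxygen. No pair of bonded atoms comes apart altogether.

What becomes of the multiple bonds? C6-S8 drops to a single bond. In the former furan ring, C4-C7 and C2-C9 drop to single bonds, and C7-C2 rises to a double bond, with the bromine on one of its carbons.

What is the molecule on the right? It is one bicyclic molecule: a six-membered ring holding the sulfur, bridged across by the ring oxygen.

Both reaction energies are differences between the separate, relaxed molecules of the two sides, product side less reactant side; everything here is at B3LYP-D3(BJ)/def2-SVP in the gas phase, the geometries and harmonic frequencies too; throughout this class two molecules become one; each species counts as an ideal gas at 1 atm, 298.15 K; what is called the entropy term is minus the temperature times the change of entropy: plus where entropy is lost, minus where it is gained. This step has an electronic reaction energy of -0.7 kcal/mol; in free energy it stands at 15.8 kcal/mol: a correction of +16.5 kcal/mol. The entropy term alone comes to +14.9 kcal/mol: the product is one molecule where two moved and turned freely, and that motion is now vibration; beside the entropy term stands +1.6 kcal/mol of zero-point energy and thermal enthalpy. Whatever the class, over 30,148 computed steps in which two molecules become one, the largest with 28 non-hydrogen atoms, the corrections have their median at +18.1 kcal/mol; +16.0 kcal/mol to +19.8 kcal/mol holds four in five; for a similar step of a class not counted here the rule by the count of molecules says: add 18.1 kcal/mol to its electronic reaction energy; margin 2.1 kcal/mol. That margin comes from the classes counted, most of them cycloadditions, and does not hold for every class: many steps that join two molecules add only about 15 kcal/mol. Narrowed to this class (160 counted steps) the median correction is +17.9 kcal/mol and four in five fall between +16.9 kcal/mol and +18.9 kcal/mol; this step lies under that range. The reaction energy in free energy of a further step of this class is estimated as its electronic reaction energy plus 17.9 kcal/mol, the margin being 1.0 kcal/mol, that range's farthest reach from its median, which covers at least four in five of the counted steps; neither margin says how accurate a reaction energy is at this level: each measures the spread of the correction. Here the rule by the count of molecules yields 17.4 kcal/mol and the calculation 15.8 kcal/mol: a gap of 1.6 kcal/mol, inside that rule's margin of 2.1 kcal/mol. By the class's median, -0.7 kcal/mol plus 17.9 kcal/mol, the estimate for this step is 17.2 kcal/mol: a gap of 1.4 kcal/mol to the computed 15.8 kcal/mol, outside the class's margin of 1.0 kcal/mol; here the class's rule comes nearer. On the same geometries the more reliable ωB97M-V/def2-TZVP gives this step an electronic reaction energy of -9.1 kcal/mol.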